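How do I think through this reaction from the structures alone: `COC[C:2]#[N+:3][S-:8].COC(=O)[C:7]#[N:6]>>COC[c:2]1[n:3][s:8][c:7](C(=O)OC)[n:6]1`?

Begin with the bonds. C2-N6 has to form and S8-C7 has to form, and the drawing shows nothing leaving either molecule. Each new bond joins one molecule to the other.

As drawn, from left to right, this step is a 1,3-dipolar cycloaddition of a nitrile sulfide to a cyano group.

Partner A is `COC[C:2]#[N+:3][S-:8]`, which bears C2, N3 and S8, and partner B is `COC(=O)[C:7]#[N:6]`, which bears N6 and C7. Now read the atoms. In partner A, C2 and S8 are the two ends, with N3 between them; N3 carries a formal positive charge and S8 a formal negative charge. C2 is triply bonded to N3 and bears a methylene group, and that methylene group holds a methoxy group. In partner B, N6 and C7 are joined by a triple bond, and C7 bears the ester group. The product is a five-membered ring with two side groups, both unchanged from the partners. Walk around it and you meet C2, N3, S8, C7, N6 and then C2 again.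

That leaves several open questions. Does anything stop along the way? How long are the new bonds at the transition state? Which partner gives up electrons? What does it cost to bend each partner into shape? How high is the barrier, and where does the step end?

The path has a single stage, and its saddle point has a single imaginary frequency of 330i cm-1. The optimised structure there has 2.06 Å for C2-N6 and 2.60 Å for S8-C7 at the transition state. The finished ring has a C2-N6 distance of 1.37 Å at the product end of the path and an S8-C7 distance of 1.74 Å.

The charges are IAO charges and the bond orders are of Wiberg's kind, in the IAO basis, at B3LYP-D3(BJ)/def2-SVP. How far has each new bond come? The saddle point has a C2-N6 bond order of 0.30 at the transition state and an S8-C7 bond order of 0.26. Put as progress, C2-N6 has made 24% of its change in bond order, and S8-C7 has made 22% of its change in bond order. At the transition state, C2-N6 and S8-C7 are about equally far along.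

And the two triple bonds of the partners? Here the saddle point has a C2-N3 bond order of 2.21 at the transition state and an N6-C7 bond order of 2.56.

Where between the partners and the ring does this point lie? The transition state is early.

Which way do electrons move? Partner A has given up 0.14 e of charge at the transition state, and partner B has taken up 0.14 e of charge at the transition state.

Now the energies, and here the level is ωB97X-D/def2-TZVP//B3LYP-D3(BJ)/def2-SVP in the gas phase, energies are told in free energy (low modes after Grimme, 1 atm) and a barrier is measured from the complex of the two partners, save where something else is named. What does the bending cost each partner? The electronic distortion energy of partner B at B3LYP-D3(BJ)/def2-SVP in the gas phase, 4.3 kcal/mol, is smaller than that of partner A, 15.1 kcal/mol. Set against this cost is an electronic interaction energy of -19.9 kcal/mol between the two distorted partners at the transition state at B3LYP-D3(BJ)/def2-SVP in the gas phase.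

How high is the climb from the complex? The calculation finds a 14.0 kcal/mol barrier at ωB97X-D/def2-TZVP//B3LYP-D3(BJ)/def2-SVP in the gas phase, in free energy (low modes after Grimme, 1 atm), above the complex of the two partners.

And where does the step end? The path closes with a -48.8 kcal/mol reaction energy at ωB97X-D/def2-TZVP//B3LYP-D3(BJ)/def2-SVP in the gas phase, in free energy (low modes after Grimme, 1 atm), between the minima at the two ends of the path.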